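How high is the barrier for this step? You will get the answer at the end of the walk, but first turn to the drawing. `c1ccc([CH:3]=[O:4])c(-c2ccsc2)c1.[FeH2:9]<-1<-2(<-[C-]#[O+])<-[P:7](C(C)C)(CC[NH:8]2CC[P:6]1(C(C)C)C(C)C)C(C)C>>[FeH+:9]<-1<-2(<-[NH:8](CC[P:7]2(C(C)C)C(C)C)CC[P:6]1(C(C)C)C(C)C)<-[C-]#[O+].c1ccc([CH2:3][O-:4])c(-c2ccsc2)c1`. The neural network potential OrbMol v2 produced both energies and geometries. Read the start first. Fe9 carries the hydrogens H9a and H9b, and N8 carries H8. Beside this complex stands an aldehyde: its carbon C3 sits on a benzene ring, and a thiophene ring sits on the neighbouring ring carbon. What happens here is the shift of a hydride from a pincer complex of iron to a carbonyl group, as far as the ion pair. The ligands of Fe9 at the start include carbon monoxide and an amine pincer with two diisopropylphosphino arms. By the drawing, C3-H9a forms, and Fe9-H9a breaks. H9b stays on Fe9 in both halves of the drawing, and O4 ends as an alkoxide oxygen on C3.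

What does the drawing leave open? Do the partners begin apart or together? Does H9a truly leave the iron? Where does H8 end up? Which spin state applies? Walk along the path and you will see.

Begin at the first point. At the start the two drawn molecules form a single complex. No bond lengths are given for the start and the end, as too few were checked. Now walk on to the middle of the path. C3-H9a is 1.61 Å at the transition state, and at the transition state Fe9-H9a measures 1.64 Å. At the transition state O4···H8 comes to 2.01 Å, and at the saddle point N8-H8 measures 1.03 Å. O4-C3 is 1.24 Å at the saddle point. Fe9-H9b comes to 1.55 Å at the saddle, and at the saddle point Fe9-N8 is 2.07 Å. What do you find at the far end? Though it is not drawn, at the end H9a is still held by Fe9 as well. At the end H8 is still on N8 and holds O4, and the two ions lie together as a pair. And the spin? All three points were computed with paired spins, as a singlet.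

Now turn to the energies. OrbMol v2 approximates ωB97M-V/def2-TZVPD; a small network trained at this level on similar steps corrected its electronic energies. Zero-point energy is not part of the electronic energies, while a hydrogen moves in this step. The zero is the starting minimum, with gas-phase electronic energy. From there you climb a 3.6 kcal/mol barrier. One conformer and arrangement of the partners was followed, and a lower one may exist. How do the two ends compare? End minus start is 0.0 kcal/mol, too little to call one the lower. Only this step of the cycle was calculated.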